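`O=[C:3]=[CH:1]/[CH:9]=[C:8](/C1CCCC1)[CH:2]=[CH2:5]`

A: Start at the ends of the chain. One end is a ketene: C3 carries the oxygen and is double-bonded to C1. The other end is a vinyl group: C2 is double-bonded to the methylene end C5. Between them stand C9 and C8, double-bonded to each other, and C8 bears a cyclopentyl group as well as C2.

B: What else is on the chain?

A: Only hydrogens: one each on C1, C9 and C2, and two on C5. The step as drawn is `O=[C:3]=[CH:1]/[CH:9]=[C:8](/C1CCCC1)[CH:2]=[CH2:5]>>O=[C:3]1[CH2:5][CH:2]=[C:8](C2CCCC2)[CH:9]=[CH:1]1`.

B: How does the double bond C9-C8 hold its groups?

A: With C1 and C2 on the same side and the cyclopentyl group on the opposite side.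

B: And what happens?

A: C3-C5 forms. C3 and C5 are the two ends of the chain, so the new bond closes a ring of six carbons: C3, C1, C9, C8, C2 and C5.

B: What becomes of the double bonds?

A: They shift along the ring. C3-C1 drops to a single bond, and C3 stays a carbonyl carbon, now that of a ring ketone. C9-C8 drops to a single bond, and C1-C9 rises to a double bond. C2-C5 drops to a single bond, and C8-C2 rises to a double bond.

B: Does any bond break outright, or any hydrogen move?

A: Neither. C5 keeps its two hydrogens and becomes the ring methylene beside the carbonyl, and the cyclopentyl group stays on C8, outside the ring.

B: So one new bond and five changes of order. What does that cost?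

A: No structure was relaxed in a solvent: each number there rests on single points at the gas-phase geometries and is set against the gas phase; energies are electronic, at B3LYP-D3(BJ)/def2-SVP, the barrier counted from the minimum at the reactant end of the path; 0.5 kcal/mol or less counts as about the same. The calculation gives this ring closure a barrier of 7.0 kcal/mol in the gas phase.

B: In the conductor-like model acetonitrile lowers the barrier by 0.5 kcal/mol and toluene lowers it by 0.3 kcal/mol: both count as about the same as in the gas phase.

A: In SMD acetonitrile lowers the barrier by 0.7 kcal/mol and toluene lowers it by 0.6 kcal/mol.

B: For each solvent the two continuum models, the conductor-like one and SMD, give barriers within 0.5 kcal/mol of each other.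

A: The charges are IAO charges.

B: The labelled atoms are the ketene carbons C3 and C1, the chain carbons C9, C8 and C2, and the methylene carbon C5: at them C3-C5 forms, C1-C9 and C8-C2 rise to double bonds, and C3-C1, C9-C8 and C2-C5 drop to single bonds.

A: Signs aside, the labelled atoms bear 0.11 e less charge at the transition state than at the reactant end of the path. Of every 100 steps computed alike whose labelled atoms bear over 0.10 e less charge, signs aside, at the transition state, acetonitrile in the conductor-like model lowers the barrier in 31, leaves it about the same in 35 and raises it in 34: this step is one of the 35 with about the same barrier; in SMD acetonitrile lowers this step's barrier.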